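Take the reaction as drawn, and read off which groups sit on the reacting atoms: `N#CC[N:7]=[N+:4]=[N-:2].C[C:6]1=[C:3](C)C(=O)OC1=O>>C[C@:6]12C(=O)OC(=O)[C@@:3]1(C)[N:2]=[N:4][N:7]2CC#N`. As drawn, from left to right, this step is a 1,3-dipolar cycloaddition of an azide to an alkene.

What is the azide here? It is a chain of three nitrogens: N7, N4 and N2. N7 carries a methylene group, and that methylene carries a cyano group. N4, in the middle, bears the formal positive charge. N2, at the open end, bears the formal negative charge and has no substituent. And where do you find the alkene? It sits inside an anhydride, a ring of five atoms. C6 and C3 are joined by the double bond, and the other three ring atoms are two carbonyl carbons and the oxygen between them. Each alkene carbon therefore carries a methyl group and one carbonyl carbon of the anhydride, and neither C6 nor C3 bears a hydrogen.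

Which bonds change? Two bonds form. The new bond N7-C6 joins the substituted end of the azide to one alkene carbon, and the new bond N2-C3 joins the open end to the other. N7-N4 drops to a single bond, and C6-C3 drops to a single bond. At the saddle point the reacting atoms form a ring of five atoms: N7, N4, N2, C3 and C6.

What is new in the product? A triazoline ring of five atoms now shares C6 and C3 with the anhydride. Its three nitrogens stand in a row, with a double bond drawn between N2 and N4. The formal charges are gone. N7 holds the cyanomethyl chain, and C6 and C3 each bear a methyl group, a carbonyl carbon, each other and a nitrogen.

Barriers from the separated molecules, in electronic energy, in the gas phase, on geometries optimised at B3LYP-D3(BJ)/def2-SVP. From B3LYP-D3(BJ)/def2-SVP to ωB97M-V/def2-TZVP this step's barrier goes from 12.6 kcal/mol to 19.4 kcal/mol: by +6.8 kcal/mol. Its class, 443 steps computed alike, has a median of +6.3 kcal/mol for that change, with eight of ten from +5.4 kcal/mol to +7.2 kcal/mol: this step lies inside that span. A next step of this class computed alike: its barrier at B3LYP-D3(BJ)/def2-SVP plus the class's median, give or take 0.9 kcal/mol, is what to expect at ωB97M-V/def2-TZVP: it held in eight of ten or more of these steps. On this step itself 12.6 kcal/mol with the median added gives 18.9 kcal/mol, 0.5 kcal/mol from the 19.4 kcal/mol at ωB97M-V/def2-TZVP: within that allowance.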